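Start from the drawing: `C[C:6](=O)[O:5][CH2:1]CN>>NC[CH:1]=[O:5].C[CH:6]=O`. In `C[C:6](=O)[O:5][CH2:1]CN`, an acetate ester of an amino alcohol, C1 is a methylene carbon: it bears the ester oxygen O5, the hydrogen H1, one further hydrogen, and a neighbouring methylene group carrying an amino group. C6 is the ester's carbonyl carbon, with its methyl group and its carbonyl oxygen, and O5 bridges C6 and C1. What changes in this step is this: a carbon-hydrogen bond forms, a carbon-hydrogen bond breaks, a carbon-oxygen bond breaks and a carbon-oxygen single bond becomes a double bond; the class of this step holds steps that start from one molecule, taken from two public data sets and computed anew, that share one pattern of such changes with it. In the steps of one class the same bonds change and the same ones share an atom; the members have at most 9 non-hydrogen atoms. One molecule goes in and two come out, with no other reagent in the drawing. C1-H1 breaks and C6-H1 forms, which puts H1 on the carbonyl carbon. C6-O5 breaks, and O5 stays on C1, where C1-O5 rises to a double bond. At the saddle point the reacting atoms form a ring of four atoms: C1, H1, C6 and O5. New in `NC[CH:1]=[O:5]` is the aldehyde carbonyl at C1, which now bears O5, one hydrogen and the aminomethyl group. New in `C[CH:6]=O` is the aldehyde carbon C6, which now bears the former H1, its methyl group and its carbonyl oxygen. On geometries from B3LYP-D3(BJ)/def2-SVP throughout: electronic energies in the gas phase, with barriers from the minimum at the reactant end of the path. Between B3LYP-D3(BJ)/def2-SVP and ωB97M-V/def2-TZVP this step's barrier moves by +2.0 kcal/mol: from 75.2 kcal/mol to 77.2 kcal/mol. For that change the class's median is +2.5 kcal/mol over 64 steps computed alike; eight of ten lie between +1.3 kcal/mol and +4.9 kcal/mol; this step lies inside that span. What carries over to a next step computed alike is the barrier at B3LYP-D3(BJ)/def2-SVP plus the class's median, with an allowance of 2.4 kcal/mol, as an estimate of the barrier at ωB97M-V/def2-TZVP: eight of ten or more of the counted steps lay inside. Taken as it is, this step's barrier at B3LYP-D3(BJ)/def2-SVP misses the one at ωB97M-V/def2-TZVP by 2.0 kcal/mol; the class's median added gives a sum of 77.7 kcal/mol, 0.5 kcal/mol away: within the allowance. This step is itself among the 64 steps counted.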